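`C[C:8]1(C)[C:6](=O)[O:5][C@H:7]1c1ccccc1F`

Two methyl groups sit on C8, an ortho-fluorophenyl group and one hydrogen sit on C7, and C6, the ring atom between C8 and O5, carries a carbonyl oxygen outside the ring: `C[C:8]1(C)[C:6](=O)[O:5][C@H:7]1c1ccccc1F>>C[C:8](C)=[C:6]=O.Fc1ccccc1[CH:7]=[O:5]`. The step drawn here, read from left to right, is a [2+2] cycloreversion of a beta-lactone to a ketene and a carbonyl compound. The reactant `C[C:8]1(C)[C:6](=O)[O:5][C@H:7]1c1ccccc1F` has a four-membered ring of three carbons and one oxygen, made up of the atoms C6, C7, C8 and O5. C6 is the carbonyl carbon of a cyclic ester, and O5 is the ester oxygen within the ring. C8 is quaternary, bound to two methyl carbons and to its ring neighbours C6 and C7. C7 is the one stereocentre drawn. The fluorine stands on the aromatic carbon adjacent to the one joined to C7, and it is not a reacting atom. Two ring bonds break, C8-C7 and O5-C6, and these two share no atom. The ring therefore opens into two separate molecules. Each of the remaining ring bonds rises to a double bond: C8-C6 and C7-O5. In the ketene `C[C:8](C)=[C:6]=O`, C6 now bears double bonds to C8 and to its oxygen, and C8 bears the two methyl groups. In the aldehyde `[O:5]=[CH:7]c1ccccc1F`, C7 now bears a double bond to O5 alongside its hydrogen and its aromatic ring, and the stereocentre is gone. Counted from the reactant at its lowest located minimum: electronic energies, gas phase, geometries from B3LYP-D3(BJ)/def2-SVP throughout. This step's barrier reads 53.0 kcal/mol at B3LYP-D3(BJ)/def2-SVP and 61.3 kcal/mol at ωB97M-V/def2-TZVP, a move by +8.3 kcal/mol. Its class, 161 steps computed alike, has a median of +5.4 kcal/mol for that change, with eight of ten from +3.5 kcal/mol to +7.9 kcal/mol: this step lies over the upper end of that span. Add the class's median to a barrier at B3LYP-D3(BJ)/def2-SVP: in eight of ten or more of these steps the sum lay within 2.5 kcal/mol of the barrier at ωB97M-V/def2-TZVP; on a next step of the class allow for as much. This step's own sum, 58.4 kcal/mol, misses its barrier at ωB97M-V/def2-TZVP by 2.9 kcal/mol: more than the allowance.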